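Let us begin with what the forecaster could see and what it could not. It had the two structures, the bonds that change, the level, the medium and the question; it had no number from the calculation. We put the same thing on the board: `C/[N+:3]([CH2-:1])=[CH:7]/C.CC(C)[C:5]#[C:2]C>>CC(C)[C:5]1=[C:2](C)[CH2:1][N:3](C)[C@@H:7]1C`.

As drawn, from left to right, this step is a 1,3-dipolar cycloaddition of an azomethine ylide to an alkyne.

Partner A is `[CH2-:1]/[N+:3](C)=[CH:7]\C`, which bears C1, N3 and C7, and partner B is `C[C:2]#[C:5]C(C)C`, which bears C2 and C5.

We walk along partner A atom by atom. C1 is a bare methylene end, N3 is the formally positive nitrogen with one methyl group on it, and C7 is double-bonded to N3 and carries one methyl group and one hydrogen. In partner B, C2 bears a methyl group and C5 bears an isopropyl group. As drawn, two bonds form, C7-C5 and C1-C2, and they close a five-membered ring of C1, N3, C7, C5 and C2. C7-N3 drops to a single bond, and the product has a double bond between C2 and C5. That is everything the board offers, so let us retrace the reasoning that started from it.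

The forecaster judged the ylide to be a very reactive dipole, with methyl groups alone on N3 and C7 and no electron-withdrawing group. It reasoned that the alkyne had no activating group, so the electronic match would be only moderate. That match should push the barrier up, while the strongly exothermic character of the reaction should hold it down. The forecaster reasoned that C1 was the unsubstituted terminus and the main carrier of the negative charge, and that its partner C2 bore only a methyl group. C1-C2 should therefore be the shorter forming bond at the transition state. The forecaster inferred that C7-C5 would stay longer because C7 carried a methyl group and C5 the isopropyl group. The forecaster concluded that a reactive dipole and a strongly exothermic reaction would give an early transition state, with both forming bonds still long.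

Now we open the calculation and begin with how the path runs. The path runs in one stage, and along the path C1-C2 and C7-C5 change together. We go to the saddle point and look at the isopropyl side of the new ring. The optimised structure has C7-C5 measuring 2.47 Å at the transition state. The forecast of 2.36 Å for C7-C5 turned out 0.11 Å too short, which counts as a hit. On the methylene side, the saddle point has C1-C2 measuring 2.47 Å. The forecast of 2.22 Å for C1-C2 turned out 0.25 Å too short. For scale, the finished ring has C7-C5 measuring 1.52 Å at the product end of the path and C1-C2 measuring 1.51 Å.

We turn from lengths to electrons. Bond orders are Wiberg bond orders in the IAO basis and charges are IAO charges, at B3LYP-D3(BJ)/def2-SVP. The saddle point has C7-C5 with a bond order of 0.21 at the transition state and C1-C2 with a bond order of 0.23. Within the old frameworks we read C7-N3 with a bond order of 1.32, C1-N3 with a bond order of 1.32 and C5-C2 with a bond order of 2.55. Put as progress, C7-C5 has covered 21% of the way to its product bond order, and C1-C2 has covered 22% of the way to its product bond order. At the transition state, C1-C2 and C7-C5 are about equally far along. The two forming bonds have made 22% of their change in bond order on average at the transition state, with a synchronicity of 0.98 at the transition state. The blind forecast that the transition state would be early holds: this is an early transition state.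

The structures have had their turn, and the energies come next. The setting, unless another is named: electronic energy, M06-2X/def2-TZVP//B3LYP-D3(BJ)/def2-SVP, the gas phase, with a barrier measured from the complex of the two partners. We start with the frontier orbitals, which can pair in two ways. The gap from the HOMO of partner A to the LUMO of partner B at B3LYP-D3(BJ)/def2-SVP, 5.3 eV, is smaller than the gap from the HOMO of partner B to the LUMO of partner A at B3LYP-D3(BJ)/def2-SVP, 6.9 eV. As for the cost of reshaping the partners, the electronic distortion energy of partner B at B3LYP-D3(BJ)/def2-SVP in the gas phase, 9.6 kcal/mol, is larger than that of partner A, 7.3 kcal/mol. Opposite that cost stands an electronic interaction energy of -15.3 kcal/mol between the two distorted partners at the transition state at B3LYP-D3(BJ)/def2-SVP in the gas phase. The whole step comes with a -69.8 kcal/mol reaction energy between the minima at the two ends of the path, in electronic energy at M06-2X/def2-TZVP//B3LYP-D3(BJ)/def2-SVP in the gas phase.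

That leaves the height of the saddle point itself, which we take across the methods on the board.

The barrier in electronic energy above the complex of the two partners in the gas phase, always with the saddle point and the minima on both sides as optimised at B3LYP-D3(BJ)/def2-SVP, comes to 7.9 kcal/mol at B3LYP-D3(BJ)/def2-SVP, 9.7 kcal/mol at B3LYP/6-31G(d), 6.6 kcal/mol at PBE0-D3(BJ)/def2-SVP, 11.5 kcal/mol at ωB97X-D/def2-TZVP and 10.2 kcal/mol at M06-2X/def2-TZVP. The blind forecast of 14.0 kcal/mol for the barrier in electronic energy above the complex of the two partners at M06-2X/def2-TZVP//B3LYP-D3(BJ)/def2-SVP in the gas phase turned out 3.8 kcal/mol too high.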